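`Clc1ccc([C:8]2(c3ccc(Cl)cc3)[N:9]=[N:1][CH2:2][S:7]2)cc1`

Two para-chlorophenyl groups sit on C8 and two hydrogens on C2, the two ring carbons that carry nitrogen on the left of `Clc1ccc([C:8]2(c3ccc(Cl)cc3)[N:9]=[N:1][CH2:2][S:7]2)cc1>>Clc1ccc([C-:8](c2ccc(Cl)cc2)[S+:7]=[CH2:2])cc1.[N:9]#[N:1]`. The step drawn here, read from left to right, is a loss of dinitrogen from a 2,5-dihydro-1,3,4-thiadiazole to a reactive thiocarbonyl ylide, which goes on to a thiirane in the Barton-Kellogg olefination. On the left stands one molecule, a neutral five-membered ring built from two carbon atoms, two nitrogen atoms and one sulfur atom. The two nitrogen atoms are ring neighbours and share the double bond N1-N9, the one double bond of the ring. On the right stand two molecules, the thiocarbonyl ylide and dinitrogen. Two bonds break, C2-N1 and N9-C8, and each of them is a single bond between carbon and nitrogen as drawn. With both gone, the ring is open and the two nitrogen atoms are free of carbon. N1-N9 rises to a triple bond in dinitrogen, a neutral molecule of two atoms. No pair of atoms that is unbonded on the left is bonded on the right. C2-S7 rises to a double bond, and C2 is the methylene end of the ylide. The ylide has an open chain at its core, C2, S7 and C8 in a row, and it carries two formal charges: plus on S7 and minus on C8. The formal charges cancel within that molecule. The class is one in which one molecule becomes two; a single level serves throughout, B3LYP-D3(BJ)/def2-SVP in the gas phase, for geometries and harmonic frequencies too; each reaction energy is the difference between the separate, relaxed molecules of the two sides: what the product side has, less what the reactant side has. The correction of this step is -4.5 kcal/mol: its reaction energy is 2.9 kcal/mol in electronic energy and -1.6 kcal/mol with zero-point energy. Every vibration keeps some energy even at absolute zero, its zero-point energy; one molecule ends as two, so some vibrations have turned into free motion, and the product side holds less zero-point energy. Leaving the class aside and counting all 8,144 computed steps in which one molecule becomes two, none larger than 24 non-hydrogen atoms, -3.8 kcal/mol is the median correction, and from -5.0 kcal/mol to -2.4 kcal/mol lie four in five; without a class to go by, the estimate is the electronic reaction energy less 3.8 kcal/mol, give or take 1.4 kcal/mol. In this one class 31 steps are counted: median correction -4.5 kcal/mol, four fifths of them between -5.0 kcal/mol and -4.2 kcal/mol; this step lies inside that range. The finer rule puts the reaction energy with zero-point energy of a further step of the class at its electronic reaction energy less 4.5 kcal/mol, margin 0.5 kcal/mol (how far that range reaches from its median); it is the correction's spread that the margin measures: how accurate the reaction energy is at this level is another matter. On this step, by the count of molecules alone, 2.9 kcal/mol less 3.8 kcal/mol gives -0.9 kcal/mol, 0.7 kcal/mol from the computed -1.6 kcal/mol: inside the count's margin of 1.4 kcal/mol. The class's rule on this step: 2.9 kcal/mol less 4.5 kcal/mol gives -1.6 kcal/mol, which is the computed value to the tenth; of the two the class's rule lands nearer. This step's electronic reaction energy is better taken from ωB97M-V/def2-TZVP, which on the same geometries gives +0.4 kcal/mol.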